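I look at what sits on the reacting atoms in `N#Cc1ccc([C@H]2C[C@@H:5]3[CH:2]=[CH:3][C@H:8]2[C:1](=O)[O:9]3)cc1>>O=[C:1]=[O:9].N#Cc1ccc([C@H]2C[CH:5]=[CH:2][CH:3]=[CH:8]2)cc1`. C1 is a carbonyl carbon. It is bonded to C8 and to the ring oxygen O9. O9 in turn sits on C5. So a bridge of two atoms, C1 and O9, spans C5 and C8. C2 and C3 carry the double bond between them. Next to C8 stands the ring carbon with the cyanophenyl group. Next to C5 stands a methylene carbon. The carbon ring has six atoms. The step drawn here, read from left to right, is a retro-Diels-Alder loss of carbon dioxide from the bicyclic adduct of a 2-pyrone and an alkene.

I commit to the bookkeeping. C8-C1 breaks and C5-O9 breaks. O9-C1 rises to a double bond, so the bridge leaves as carbon dioxide. C3-C2 drops to a single bond. C8-C3 and C2-C5 each rise to a double bond, so the ring ends as a diene.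

How high and how far? The forecaster reasoned that the bridge would pin the ring in a tense skeleton. It thought carbon dioxide and a conjugated diene would be exceptionally stable fragments. The forecaster expected a clearly downhill step from that. It reasoned that such a cycloreversion should go readily on heating. It pictured the carbon-oxygen bond stretching ahead of the carbon-carbon bond. The forecaster expected the cyanophenyl group to have only a small effect.

Now I need numbers. The level is ωB97M-V/def2-TZVP//B3LYP-D3(BJ)/def2-SVP in the gas phase and the energies are given in electronic energy, unless something else is named; a barrier is counted from the reactant at its lowest located minimum. The calculation finds a barrier in electronic energy above the reactant at its lowest located minimum at ωB97M-V/def2-TZVP//B3LYP-D3(BJ)/def2-SVP in the gas phase that comes to 39.3 kcal/mol. The blind forecast of 30.0 kcal/mol for the barrier in electronic energy above the reactant at its lowest located minimum at ωB97M-V/def2-TZVP//B3LYP-D3(BJ)/def2-SVP in the gas phase was 9.3 kcal/mol too low.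

That is the bare electronic energy. I add the vibrational ground state next, and I get a barrier in electronic energy with zero-point energy above the reactant at its lowest located minimum at ωB97M-V/def2-TZVP//B3LYP-D3(BJ)/def2-SVP in the gas phase that comes to 36.7 kcal/mol. The enthalpy of activation is the difference in heat content at constant pressure between the saddle point and the reactant, with thermal motion included. For this step I write down a barrier in enthalpy above the reactant at its lowest located minimum at ωB97M-V/def2-TZVP//B3LYP-D3(BJ)/def2-SVP in the gas phase that comes to 37.1 kcal/mol. Free energy comes next, as a barrier in free energy (harmonic, 1 atm) above the reactant at its lowest located minimum at ωB97M-V/def2-TZVP//B3LYP-D3(BJ)/def2-SVP in the gas phase that comes to 36.3 kcal/mol. I change the standard state and find a barrier in free energy (harmonic, 1 M) above the reactant at its lowest located minimum at ωB97M-V/def2-TZVP//B3LYP-D3(BJ)/def2-SVP in the gas phase that comes to 36.3 kcal/mol. I turn to the treatment of the low modes, and there stands a barrier in free energy (low modes after Grimme, 1 atm) above the reactant at its lowest located minimum at ωB97M-V/def2-TZVP//B3LYP-D3(BJ)/def2-SVP in the gas phase that comes to 36.3 kcal/mol. Both changes at once leave a barrier in free energy (low modes after Grimme, 1 M) above the reactant at its lowest located minimum at ωB97M-V/def2-TZVP//B3LYP-D3(BJ)/def2-SVP in the gas phase that comes to 36.3 kcal/mol.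

Now I keep the geometries and change the method. The barrier in electronic energy above the reactant at its lowest located minimum in the gas phase, always with the saddle point and the minima on both sides as optimised at B3LYP-D3(BJ)/def2-SVP, comes to 32.0 kcal/mol at B3LYP-D3(BJ)/def2-SVP, 37.2 kcal/mol at PBE0-D3(BJ)/def2-SVP, 36.0 kcal/mol at PBE0-D3(BJ)/def2-TZVP, 36.5 kcal/mol at ωB97X-D/6-311+G(d,p) and 39.3 kcal/mol at ωB97M-V/def2-TZVP. I take each against the geometry's own level in turn. Set against B3LYP-D3(BJ)/def2-SVP, PBE0-D3(BJ)/def2-SVP//B3LYP-D3(BJ)/def2-SVP raises the barrier, counted from the reactant at its lowest located minimum, by 5.2 kcal/mol, both in electronic energy in the gas phase. The same functional with the other basis is next. Set against B3LYP-D3(BJ)/def2-SVP, PBE0-D3(BJ)/def2-TZVP//B3LYP-D3(BJ)/def2-SVP raises the barrier, counted from the reactant at its lowest located minimum, by 4.1 kcal/mol, both in electronic energy in the gas phase. One more functional remains. Set against B3LYP-D3(BJ)/def2-SVP, ωB97X-D/6-311+G(d,p)//B3LYP-D3(BJ)/def2-SVP raises the barrier, counted from the reactant at its lowest located minimum, by 4.5 kcal/mol, both in electronic energy in the gas phase.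

Where does the step lead? The path ends with a reaction energy of -6.0 kcal/mol in electronic energy between the minima at the two ends of the path at ωB97M-V/def2-TZVP//B3LYP-D3(BJ)/def2-SVP in the gas phase. The geometry's own level has a reaction energy of -8.8 kcal/mol in electronic energy between the minima at the two ends of the path at B3LYP-D3(BJ)/def2-SVP in the gas phase. The fragments apart show a reaction energy of -2.2 kcal/mol in electronic energy between the separate, relaxed molecules of the two sides at ωB97M-V/def2-TZVP//B3LYP-D3(BJ)/def2-SVP in the gas phase. The blind forecast of -22.0 kcal/mol for the reaction energy in electronic energy between the separate, relaxed molecules of the two sides at ωB97M-V/def2-TZVP//B3LYP-D3(BJ)/def2-SVP in the gas phase was 19.8 kcal/mol too low.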